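`[H]/N=C/[C:8](C)=[C:1](/[OH:4])[C:2](N)=O`

The reacting atoms sit in one open-chain molecule. C1 bears a hydroxyl group, whose oxygen is O4, and the amide carbon C2, which carries a carbonyl oxygen and an amino group. C8 bears a methyl group and an imine carbon, whose nitrogen has a hydrogen on it. A double bond joins C1 to C8. As drawn, the reaction is `[H]/N=C/[C:8](C)=[C:1](/[OH:4])[C:2](N)=O>>[H]/N=C/[C:8](C)([C:2](N)=O)/[C-:1]=[O+:4]/[H]`. The class of this step gathers steps that start from one molecule, drawn from a public data set and recomputed at one level, in each of which, as here, a carbon-carbon bond forms, a carbon-carbon bond breaks, a carbon-oxygen single bond becomes a double bond and a carbon-carbon double bond becomes a single bond. Of a structure only the changing bonds, and which of them have an atom in common, decide on membership; 10 non-hydrogen atoms is the largest member's size.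

Which bonds change, and between which atoms? The amide carbon C2 is bonded to C1 in the reactant and to C8 in the product: the C2-C8 bond forms and the C1-C2 bond breaks. C1-O4 rises to a double bond, and C1-C8 drops to a single bond.

What do the reacting atoms form at the saddle point? There C1, C2 and C8 form a ring of three atoms, and O4 lies outside it.

What is new in the product? C8 now bears four carbon groups, the amide group being the new one. C1 now bears a formal negative charge, and O4, with its hydrogen, a formal positive charge, the two atoms being joined by the new double bond.

The two barriers are taken from the minimum at the reactant end of the path; one level serves throughout, B3LYP-D3(BJ)/def2-SVP, for geometries and harmonic frequencies too; free energies are for an ideal gas at 1 atm, 298.15 K; in this class one molecule passes through the saddle point. From electronic to Gibbs free energy a barrier adds three changes: zero-point energy, thermal enthalpy, and entropy times minus the temperature. The electronic barrier of this step, 67.2 kcal/mol, becomes 66.1 kcal/mol in free energy: the correction amounts to -1.1 kcal/mol. Counted over 65 of the class's steps, the correction has a median of -1.3 kcal/mol; the middle four fifths reach from -2.2 kcal/mol to -0.6 kcal/mol; the step told here lies inside that range. With only the electronic barrier of a further step in hand: take off 1.3 kcal/mol, keep 0.9 kcal/mol as margin; at least four of five counted steps lay inside. Here: 65.9 kcal/mol with the median correction, 66.1 kcal/mol by the calculation: 0.2 kcal/mol apart, inside the margin.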